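The bonds that have to change are read off the reaction as drawn, `[CH2:2]=[O+:4][O-:1].COC(=O)[C:9](NC(C)=O)=[CH2:5]>>COC(=O)[C@:9]1(NC(C)=O)[CH2:2][O:4][O:1][CH2:5]1`: C2-C9 forms and O1-C5 forms, and C2-O4 drops to a single bond and C9-C5 drops to a single bond. No bond of the drawn reactants is lost outright; each of those two keeps a single bond between its atoms.

One reactant is `[CH2:2]=[O+:4][O-:1]`, a chain of three heavy atoms. C2 is a methylene end, joined by a double bond to O4, which carries a formal positive charge. O4 is joined by a single bond to O1, which carries a formal negative charge. The other reactant is `COC(=O)[C:9](NC(C)=O)=[CH2:5]`, whose double bond joins C5, a methylene end, to C9, which carries no hydrogen. C9 bears an acetamido group through its nitrogen and a methyl ester group through its carbonyl carbon. These are the only groups on the reacting atoms: C2 and C5 otherwise carry hydrogens alone. As drawn, from left to right, this step is a 1,3-dipolar cycloaddition of a carbonyl oxide to an alkene.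

The product is `COC(=O)[C:9]1(NC(C)=O)[CH2:2][O:4][O:1][CH2:5]1`. Its ring has five members, three carbons and two adjacent oxygens. Going round the ring from C9, one meets C2, O4, O1 and C5, and C5 is joined back to C9. The orientation can be read from that sequence: the carbon end of the carbonyl oxide, C2, goes to the substituted alkene carbon C9, and the terminal oxygen O1 goes to the methylene end C5. C2 and C5 remain methylene groups, C2 now bonded to O4 and C9, and C5 now bonded to O1 and C9. C9 ends with four bonds to heavy atoms: C2, C5, the ester carbon and the amide nitrogen. The acetamido and ester groups pass through unchanged as drawn, and the link between the two oxygens is drawn single on both sides. The formal charges on O4 and O1 are gone, and the product is drawn neutral. The calculated path runs through a transition state of exo shape, with the ester carbonyl group s-cis to the reacting C9-C5 double bond, and it was traced from that saddle point down to both ends. How far along that path does the saddle point lie?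

Counted from the complex of the two partners, the energies are electronic, at B3LYP-D3(BJ)/def2-SVP in the gas phase; how far a bond has come is measured by the share made of its change in Wiberg bond order from end to end of the path. This step's barrier is 1.5 kcal/mol and its reaction energy -50.2 kcal/mol. At the saddle point C2-C9 measures 2.53 Å (bond order 0.18) and O1-C5 measures 2.14 Å (bond order 0.30). The 66 steps of its class, computed alike, have a median of 21% for how far the two forming bonds have come at the saddle point, and eight of ten lie between 17% and 27%; here it is 19% on the mean: this step lies inside that span. Up to a reaction energy of -52.5 kcal/mol, their median, these steps make up the more downhill half, with saddle points at a median of 20%; the other half at 25%: in this class the bonds have come less far at the saddle points of the more downhill steps; this step is of the less downhill half. Three classes, computed alike and ordered by their median reaction energies, each with that median and, behind it, the median of how far the bonds have come at its saddle points: this step's class, 66 steps: -52.5 kcal/mol, 21%; a [3,3]-sigmatropic rearrangement of an allylic cyanate or thiocyanate to an isocyanate or isothiocyanate, 165 steps: -29.7 kcal/mol, 38%; a four-centre elimination of a hydrogen halide, 60 steps: +14.1 kcal/mol, 50%. Within 6 points of the median of this step's class: there lie eight of ten or more of its steps, and so much a next step of the class has to allow for; less far the more downhill that next step is.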